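You begin with the drawing, and with the groups on and next to its reacting atoms: `NC(=O)[C@@H]1C[C@@H:4]2[CH:3]=[CH:9][C@H:5]1[N:7]=[N:8]2>>NC(=O)[C@@H]1C[CH:4]=[CH:3][CH:9]=[CH:5]1.[N:8]#[N:7]`. The step drawn here, read from left to right, is a retro-Diels-Alder loss of dinitrogen from the bridged adduct of an azine and an alkene or allene.

What is the reactant? It is a bicyclic azo compound in which three bridges join two bridgehead carbons. Any two bridges close a six-membered ring. C4 and C5 are the bridgeheads, and each carries one hydrogen. One bridge is the nitrogen-nitrogen double bond N7-N8, with N7 bonded to C5 and N8 bonded to C4. A second bridge is the carbon-carbon double bond C3-C9, with C3 on C4 and C9 on C5. The primary amide group sits on the saturated carbon bonded to C5, and a methylene carbon links that carbon to C4.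

And the product side? You find two molecules there: dinitrogen, made of N7 and N8, and a cyclohexadiene that carries the primary amide group on a saturated ring carbon. Which bonds are gone? C4-N8 breaks, and N7-C5 breaks. Which are new? No two atoms that were apart in the reactant become bonded. C4-C3 rises to a double bond, and C5-C9 rises to a double bond. C9-C3 drops to a single bond, and N8-N7 rises to a triple bond. The stereocentres at C4 and C5 are gone on the product side, where both are doubly bonded carbons. Every atom is formally neutral on both sides.

Everything here is at B3LYP-D3(BJ)/def2-SVP in the gas phase, the geometries and harmonic frequencies too; a reaction energy here is the product side's energy less the reactant side's, taken between the separate, relaxed molecules of the two sides; throughout this class one molecule becomes two; each species counts as an ideal gas at 1 atm, 298.15 K. The correction of this step is -14.8 kcal/mol: its reaction energy is -35.5 kcal/mol in electronic energy and -50.3 kcal/mol in free energy. One molecule ends as two, so vibration has turned into free motion: the entropy term alone comes to -12.5 kcal/mol; beside the entropy term stands -2.3 kcal/mol of zero-point energy and thermal enthalpy. Taking every class together, over 8,144 computed steps in which one molecule becomes two, none larger than 24 non-hydrogen atoms, around a median of -15.1 kcal/mol, four in five of the corrections lie from -17.1 kcal/mol to -13.3 kcal/mol; without a class to go by, the estimate is the electronic reaction energy less 15.1 kcal/mol, give or take 2.0 kcal/mol. That margin comes from the steps counted, most of which lose a small molecule, and does not hold for every class: many steps that split a molecule take off about 18 kcal/mol. -15.3 kcal/mol is the median correction of 538 counted steps of this one class; four in five of them lie from -15.8 kcal/mol to -14.9 kcal/mol; the step told here stands over that range. To estimate the reaction energy in free energy of a further step of this class, take 15.3 kcal/mol off its electronic reaction energy and allow 0.5 kcal/mol, as far as that range reaches from the median; a margin here is on the correction alone, not on the reaction energy's own accuracy. On this step the coarser rule gives -50.6 kcal/mol against -50.3 kcal/mol computed: 0.3 kcal/mol apart, inside the coarser rule's margin of 2.0 kcal/mol. By the class's rule the estimate is -35.5 kcal/mol less 15.3 kcal/mol, or -50.8 kcal/mol: a gap of 0.5 kcal/mol to the computed -50.3 kcal/mol, inside that rule's margin of 0.5 kcal/mol; of the two the rule by the count of molecules lands nearer; a step beyond the end of the class's range that lies nearer the median can still lie inside the class's margin, which is that range's longer side.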